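First thought on seeing the structures: a negatively charged oxygen is bonded to a positively charged nitrogen, and that nitrogen is bonded to a carbon carrying an alkene. The drawing: `C[N+:7](C)([C@@H:4](c1ccoc1)[CH:2]=[CH2:3])[O-:5]>>C[N:7](C)[O:5][CH2:3]/[CH:2]=[CH:4]\c1ccoc1`. O5 is bonded to N7, N7 carries two methyl groups, and C4 carries the furyl ring and the alkene unit C2 and C3. As drawn, from left to right, this step is a [2,3]-Meisenheimer rearrangement of an allylic amine oxide. C3-O5 forms and C4-N7 breaks. C3-C2 drops to a single bond and C2-C4 rises to a double bond.

The forecaster pictured O5 attacking C3 as C4-N7 was breaking, all in one concerted event. The oxygen was thought to be a strong nucleophile toward C3. The forecaster judged the two partners well matched. The forecaster reasoned that the furyl ring on C4 would stabilise developing positive or radical character there. The forecaster argued that the same ring would conjugate with the new double bond in the product. The forecaster concluded that this ring would trim the barrier a little.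

For the geometry, the forecaster pictured a fairly symmetric transition state. The ring was expected to help C4-N7 loosen. The forecaster expected C3-O5 and C4-N7 to be stretched to close to the same length. The forecaster reasoned that both partial bonds would be substantially developed, and it concluded that the transition state would be central.

Now the calculation, geometry before energy, and the breaking bond to start with. In the optimised reactant this bond begins as a C4-N7 distance of 1.55 Å at the reactant end of the path. That bond then shows a C4-N7 distance of 2.21 Å at the transition state; the forecast of 2.12 Å for C4-N7 was 0.09 Å too short, which counts as a hit. Over to the new bond, whose final form is a C3-O5 distance of 1.42 Å at the product end of the path. The same pair of atoms shows a C3-O5 distance of 2.45 Å at the transition state; the forecast of 2.02 Å for C3-O5 was 0.43 Å too short.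

Lengths alone leave open how much bonding remains at the saddle point, so bond orders and charges are the next thing to read. For these, charges are IAO charges and bond orders are Wiberg bond orders in the IAO basis, at B3LYP-D3(BJ)/def2-SVP. The two drawn changes carry a C3-O5 bond order of 0.18 at the transition state and a C4-N7 bond order of 0.34. The shifting double bond appears as a C2-C4 bond order of 1.26 beside a C3-C2 bond order of 1.70. The oxygen carries a charge of -0.71 e on O5 at the reactant end of the path and a charge of -0.47 e on O5 at the transition state. On the neighbouring nitrogen the pair is a charge of 0.28 e on N7 at the reactant end of the path and a charge of 0.19 e on N7 at the transition state.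

How far has each bond come? C3-O5 has covered 17% of the way to its product bond order, while C4-N7 has covered 61% of the way to its product bond order. On average the two forming and breaking bonds stand at 39% of their change in bond order, with a synchronicity of 0.44 at the transition state. At the transition state, C4-N7 is further along than C3-O5. That settles the question of the overall look of the saddle point. The blind forecast that the transition state would be central does not hold: this is an early transition state.

Energies remain. Energies are given in electronic energy at PBE0-D3(BJ)/def2-TZVP//B3LYP-D3(BJ)/def2-SVP in the gas phase and a barrier is counted from the reactant at its lowest located minimum, unless something else is named. The whole step comes out with a reaction energy that comes to -13.5 kcal/mol between the reactant and the product, each at its lowest located minimum, in electronic energy at PBE0-D3(BJ)/def2-TZVP//B3LYP-D3(BJ)/def2-SVP in the gas phase.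

Going from the gas phase to a conductor-like polarizable continuum model of acetonitrile at B3LYP-D3(BJ)/def2-SVP, in electronic energy, raises the barrier, counted from the reactant at its lowest located minimum, by 2.9 kcal/mol. Next, going from the gas phase to the SMD (solvation model based on density) continuum model of acetonitrile at B3LYP-D3(BJ)/def2-SVP, in electronic energy, raises the barrier, counted from the reactant at its lowest located minimum, by 1.7 kcal/mol. Then, going from the gas phase to a conductor-like polarizable continuum model of toluene at B3LYP-D3(BJ)/def2-SVP, in electronic energy, raises the barrier, counted from the reactant at its lowest located minimum, by 1.5 kcal/mol. And finally, going from the gas phase to the SMD (solvation model based on density) continuum model of toluene at B3LYP-D3(BJ)/def2-SVP, in electronic energy, moves the barrier, counted from the reactant at its lowest located minimum, by 0.5 kcal/mol: the two values count as about the same.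

How high is the barrier itself, functional by functional? The barrier in electronic energy above the reactant at its lowest located minimum in the gas phase, always with the saddle point and the minima on both sides as optimised at B3LYP-D3(BJ)/def2-SVP, comes to 10.5 kcal/mol at B3LYP-D3(BJ)/def2-SVP, 12.1 kcal/mol at B3LYP-D3(BJ)/def2-TZVP, 23.8 kcal/mol at M06-2X/def2-TZVP, 20.5 kcal/mol at ωB97X-D/6-311+G(d,p) and 16.2 kcal/mol at PBE0-D3(BJ)/def2-TZVP. The blind forecast of 21.0 kcal/mol for the barrier in electronic energy above the reactant at its lowest located minimum at PBE0-D3(BJ)/def2-TZVP//B3LYP-D3(BJ)/def2-SVP in the gas phase was 4.8 kcal/mol too high.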